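`C/[C:6](=[C:8](\N)[C:9]#N)[NH2:1]`

Bonds first. N1-C9 forms. C8-C9 breaks. C6-N1 breaks. I write the whole step down as `C/[C:6](=[C:8](\N)[C:9]#N)[NH2:1]>>C[C:6]#[C:8]N.N#[C:9][NH2:1]` and read it atom by atom.

The reactant is `C/[C:6](=[C:8](\N)[C:9]#N)[NH2:1]`. C6 carries a methyl group and the amino nitrogen N1. C8 carries a second amino group and the cyano carbon C9. C6 and C8 are joined by a double bond. In the products, `C[C:6]#[C:8]N` keeps C6 and C8, now drawn with a triple bond between them. The other fragment, `N#[C:9][NH2:1]`, holds N1 on C9. The amino group and the cyano group leave as one molecule.

At the saddle point the reacting atoms N1, C6, C8 and C9 form a ring of four atoms. I note that and move on.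

The saddle point and the minima on both sides of it were optimised at B3LYP-D3(BJ)/def2-SVP in the gas phase. Every other level is a single point on those geometries. I fix the convention now: unless something else is named, an energy here is an electronic energy at B3LYP-D3(BJ)/def2-SVP in the gas phase, and a barrier is counted from the minimum at the reactant end of the path.

What is open? How high is the barrier? By how much does the number differ once I leave the level of the geometries? What does the dispersion term do by itself?

I begin with the dispersion term. At B3LYP-D3(BJ)/def2-SVP, in electronic energy, the D3(BJ) dispersion term moves the barrier, counted from the minimum at the reactant end of the path, by 0.4 kcal/mol, which counts as about the same.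

Next in my order of levels comes the triple-zeta pair, one name at a time. Set against B3LYP-D3(BJ)/def2-SVP, M06-2X/def2-TZVP//B3LYP-D3(BJ)/def2-SVP raises the barrier, counted from the minimum at the reactant end of the path, by 8.2 kcal/mol, both in electronic energy in the gas phase.

Then the other one. Set against B3LYP-D3(BJ)/def2-SVP, ωB97M-V/def2-TZVP//B3LYP-D3(BJ)/def2-SVP raises the barrier, counted from the minimum at the reactant end of the path, by 6.6 kcal/mol, both in electronic energy in the gas phase.

Now the barriers themselves, in the same order of levels. According to the calculation, the barrier in electronic energy above the minimum at the reactant end of the path in the gas phase, always with the saddle point and the minima on both sides as optimised at B3LYP-D3(BJ)/def2-SVP, comes to 84.3 kcal/mol at B3LYP-D3(BJ)/def2-SVP, 83.9 kcal/mol at B3LYP/def2-SVP, 92.4 kcal/mol at M06-2X/def2-TZVP and 90.8 kcal/mol at ωB97M-V/def2-TZVP.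

The reaction energies get a paragraph of their own. How do the two ends of the path stand to each other? For the geometries' own level the calculation finds a 39.2 kcal/mol reaction energy in electronic energy between the minima at the two ends of the path at B3LYP-D3(BJ)/def2-SVP in the gas phase. With the dispersion term left out I have a 37.5 kcal/mol reaction energy in electronic energy between the minima at the two ends of the path at B3LYP/def2-SVP//B3LYP-D3(BJ)/def2-SVP in the gas phase. The third entry is a 35.6 kcal/mol reaction energy in electronic energy between the minima at the two ends of the path at M06-2X/def2-TZVP//B3LYP-D3(BJ)/def2-SVP in the gas phase. The fourth is a 38.0 kcal/mol reaction energy in electronic energy between the minima at the two ends of the path at ωB97M-V/def2-TZVP//B3LYP-D3(BJ)/def2-SVP in the gas phase.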